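`CC(C)(C)[C:3]1([C:4](=O)[N-:8][Cl:7])CC1`

Look at the reactant with me. The molecule holds a three-membered carbon ring. One ring carbon, C3, carries a tert-butyl group and also the carbonyl carbon C4. C4 is bonded to oxygen and to N8, and N8 bears the negative charge and the chlorine Cl7. So you have a carbonyl group with a ring carbon on one side and a charged nitrogen on the other, and a halogen sits on that nitrogen. Now the step as drawn: `CC(C)(C)[C:3]1([C:4](=O)[N-:8][Cl:7])CC1>>CC(C)(C)[C:3]1([N:8]=[C:4]=O)CC1.[Cl-:7]`. As drawn, from left to right, this step is a Hofmann rearrangement of an N-haloamide anion to an isocyanate and a halide ion.

What must change? Compare the two sides atom by atom. C3-N8 forms, so the ring carbon ends up on nitrogen. C3-C4 breaks, and N8-Cl7 breaks too, with the chlorine leaving as chloride. C4-N8 rises to a double bond. The ring and the tert-butyl group stand unchanged on both sides.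

How high is the climb to the saddle point of this step? And when you quote it, which number do you quote? One saddle point can carry several correct answers, so let us take them in order. What follows is electronic energy at ωB97M-V/def2-TZVP on geometries from B3LYP-D3(BJ)/ma-def2-SVP (with p functions on hydrogen) in a conductor-like polarizable continuum model of water, with each barrier counted from the reactant at its lowest located minimum, wherever nothing else is named; the geometries were optimised in that medium too. The climb comes out as a barrier of 19.8 kcal/mol above the reactant at its lowest located minimum, in electronic energy at ωB97M-V/def2-TZVP//B3LYP-D3(BJ)/ma-def2-SVP (with p functions on hydrogen) in a conductor-like polarizable continuum model of water.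

Now change the kind of energy. Bring in zero-point energy and you have a barrier of 18.2 kcal/mol above the reactant at its lowest located minimum, in electronic energy with zero-point energy at ωB97M-V/def2-TZVP//B3LYP-D3(BJ)/ma-def2-SVP (with p functions on hydrogen) in a conductor-like polarizable continuum model of water. Enthalpy comes next, with a barrier of 18.5 kcal/mol above the reactant at its lowest located minimum, in enthalpy at ωB97M-V/def2-TZVP//B3LYP-D3(BJ)/ma-def2-SVP (with p functions on hydrogen) in a conductor-like polarizable continuum model of water. What of free energy? The calculation places the saddle point at a barrier of 17.2 kcal/mol above the reactant at its lowest located minimum, in free energy (harmonic, 1 atm) at ωB97M-V/def2-TZVP//B3LYP-D3(BJ)/ma-def2-SVP (with p functions on hydrogen) in a conductor-like polarizable continuum model of water. Treat the low modes differently and the figure becomes a barrier of 17.6 kcal/mol above the reactant at its lowest located minimum, in free energy (low modes after Grimme, 1 atm) at ωB97M-V/def2-TZVP//B3LYP-D3(BJ)/ma-def2-SVP (with p functions on hydrogen) in a conductor-like polarizable continuum model of water.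

What is a standard state? For a dissolved species, it is the reference concentration at which its free energy is quoted. Switch to the molar reference and the harmonic treatment gives a barrier of 17.2 kcal/mol above the reactant at its lowest located minimum, in free energy (harmonic, 1 M) at ωB97M-V/def2-TZVP//B3LYP-D3(BJ)/ma-def2-SVP (with p functions on hydrogen) in a conductor-like polarizable continuum model of water. The low-mode treatment gives a barrier of 17.6 kcal/mol above the reactant at its lowest located minimum, in free energy (low modes after Grimme, 1 M) at ωB97M-V/def2-TZVP//B3LYP-D3(BJ)/ma-def2-SVP (with p functions on hydrogen) in a conductor-like polarizable continuum model of water.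

What happens when only the level of theory changes? Level after level on the same structures (the saddle point and the minima on both sides, from B3LYP-D3(BJ)/ma-def2-SVP (with p functions on hydrogen)), the barrier in electronic energy above the reactant at its lowest located minimum in a conductor-like polarizable continuum model of water reads 12.6 kcal/mol at B3LYP-D3(BJ)/ma-def2-SVP (with p functions on hydrogen), 14.6 kcal/mol at B3LYP-D3(BJ)/def2-TZVP, 20.2 kcal/mol at M06-2X/def2-TZVP, 19.0 kcal/mol at ωB97X-D/def2-TZVP and 19.8 kcal/mol at ωB97M-V/def2-TZVP.

And the medium? The barrier, counted from the reactant at its lowest located minimum, falls by 6.3 kcal/mol on the way from the gas phase into a conductor-like polarizable continuum model of dichloromethane, at B3LYP-D3(BJ)/ma-def2-SVP (with p functions on hydrogen), both on the geometries optimised in a conductor-like polarizable continuum model of water, in electronic energy. Take a second continuum: the barrier, counted from the reactant at its lowest located minimum, falls by 7.2 kcal/mol on the way from the gas phase into a conductor-like polarizable continuum model of acetonitrile, at B3LYP-D3(BJ)/ma-def2-SVP (with p functions on hydrogen), both on the geometries optimised in a conductor-like polarizable continuum model of water, in electronic energy. With the third, the barrier, counted from the reactant at its lowest located minimum, falls by 7.4 kcal/mol on the way from the gas phase into a conductor-like polarizable continuum model of water, at B3LYP-D3(BJ)/ma-def2-SVP (with p functions on hydrogen), both on the geometries optimised in a conductor-like polarizable continuum model of water, in electronic energy.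

Where does the step lead? The path ends with a -49.5 kcal/mol reaction energy between the minima at the two ends of the path, in electronic energy at B3LYP-D3(BJ)/ma-def2-SVP (with p functions on hydrogen) in a conductor-like polarizable continuum model of water. The step has a -41.0 kcal/mol reaction energy between the minima at the two ends of the path, in electronic energy at ωB97M-V/def2-TZVP//B3LYP-D3(BJ)/ma-def2-SVP (with p functions on hydrogen) in a conductor-like polarizable continuum model of water.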